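On seeing the structures, the forecaster thought of a cycloaddition in which a three-atom unit closes onto a triple bond. Partner A is `[CH2-:4][N+:9]#[C:7]CC`, which bears C4, C7 and N9, and partner B is `[CH:6]#[C:5]C(F)(F)F`, which bears C5 and C6. As drawn, C4 is a methylene end with a formal negative charge, N9 bears the formal positive charge, and C7 carries the ethyl group. In the other molecule C5 carries the trifluoromethyl group and C6 is the terminal carbon with its hydrogen.

Which bonds must change? C7-C5 forms and C4-C6 forms, and the product as drawn holds a ring of five atoms.

How would the two new bonds look at the saddle point? The forecaster reasoned that the filled orbital of the ylide would act on the empty orbital of the alkyne. It reasoned that C4 would carry the dominant share of the filled orbital (probably a mistake, since in such a nitrile ylide the larger share usually lies on the nitrile carbon, C7) and that C6 would carry the dominant share of the empty one. The forecaster therefore expected the C4-C6 contact to be the tighter of the two, and it expected C7-C5 to remain the wider gap.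

How high would the climb be, and where on the path would its top lie? The forecaster judged that the gap between the interacting orbitals would be small, so the barrier should be low. It expected the ring closure to release a great deal of energy, and it thought that this would place the transition state early.

Now the geometry. In the optimised saddle point the reacting atoms form a ring of five atoms, with C7-C5 measuring 2.45 Å at the transition state. For this contact, the forecast of 2.75 Å for C7-C5 was 0.30 Å too long.

The other new contact is next. The same structure has C4-C6 measuring 2.69 Å. The forecast of 2.25 Å for C4-C6 was 0.44 Å too short.

How far have the bonds come at that point? A word on the measures is needed beforehand: the bond orders are of Wiberg's kind, in the IAO basis and the charges are IAO charges, at B3LYP-D3(BJ)/def2-SVP. By these measures the two forming bonds have made 13% of their change in bond order on average at the transition state. On the place of the saddle point along the path, the blind forecast that the transition state would be early holds: the saddle point is early.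

What remains is the height of the climb. The convention for the energies is this: barriers are counted from the complex of the two partners; unless something else is named they are given in electronic energy, in the gas phase, at ωB97M-V/def2-TZVP//B3LYP-D3(BJ)/def2-SVP. The calculation arrives at a 2.6 kcal/mol barrier in electronic energy above the complex of the two partners at ωB97M-V/def2-TZVP//B3LYP-D3(BJ)/def2-SVP in the gas phase. Set against that value, the blind forecast of 7.0 kcal/mol for the barrier in electronic energy above the complex of the two partners at ωB97M-V/def2-TZVP//B3LYP-D3(BJ)/def2-SVP in the gas phase was 4.4 kcal/mol too high.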